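Exam question: in the step `COC(OC)/[C:2]([CH:7](OC)OC)=[O+:5]/[O-:6]>>COC(OC)[C:2](=[C:7](OC)OC)[O:5][OH:6]`, which bonds change between which atoms, and how high is its barrier?

The bond H7-O6 has to be made and the bond H7-C7 has to be broken. As drawn, from left to right, this step is a 1,4-shift of a hydrogen from the syn alkyl group of a carbonyl oxide to its end oxygen.

The reactant `COC(OC)[C:2](=[O+:5][O-:6])[CH:7](OC)OC` is a carbonyl oxide. Its carbon C2 is double-bonded to O5, which carries the positive formal charge and is bonded in turn to O6, which carries the negative formal charge. C2 also bears two carbon substituents. One is an unlabelled dimethoxymethyl group, and the other is C7, which bears H7 and two methoxy groups. H7 and O6 are the two ends of the chain H7, C7, C2, O5, O6. Between the two drawn structures, C7-C2 rises to a double bond and C2-O5 drops to a single bond. The product `CO[C:7](OC)=[C:2]([O:5][OH:6])C(OC)OC` is a vinyl hydroperoxide and carries no formal charges. New in it are the double bond that joins C2 to C7, which now bears its two methoxy groups and no hydrogen, and the hydroperoxide group on C2, in which O6 bears the former H7.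

Geometries from B3LYP-D3(BJ)/def2-SVP; on them electronic energies in the gas phase, barriers from the reactant at its lowest located minimum. The barrier of this step: 19.6 kcal/mol at B3LYP-D3(BJ)/def2-SVP; 20.8 kcal/mol at B3LYP-D3(BJ)/def2-TZVP; the move, +1.2 kcal/mol. Of its class 52 steps are computed alike: for them that move has a median of +1.3 kcal/mol, and eight of ten lie between +0.6 kcal/mol and +1.8 kcal/mol: this step lies inside that span. The rule to carry over to a next step of this class computed alike: barrier at B3LYP-D3(BJ)/def2-SVP plus the class's median gives the barrier at B3LYP-D3(BJ)/def2-TZVP, within 0.7 kcal/mol for eight of ten or more of the steps counted. Left as it stands, this step's 19.6 kcal/mol at B3LYP-D3(BJ)/def2-SVP lies 1.2 kcal/mol from its barrier at B3LYP-D3(BJ)/def2-TZVP; adding the median gives 20.9 kcal/mol and leaves 0.1 kcal/mol: within the allowance. This step belongs to the 52 steps counted.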